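`C[N:1]([C:3](c1cccc(Cl)c1)=[O:7])[SiH:6](C)C>>C/[N:1]=[C:3](\c1cccc(Cl)c1)[O:7][SiH:6](C)C`

`C[N:1]([C:3](C(F)F)=[O:7])[SiH:6](C)C>>C/[N:1]=[C:3](\C(F)F)[O:7][SiH:6](C)C`

Read from left to right, both reactions drawn here are of one class: each is a 1,3-shift of a silyl group from nitrogen to oxygen.

Same in both: the reacting core. Each reactant is a tertiary amide in which the carbonyl carbon C3 is double-bonded to O7 and single-bonded to N1. N1 also carries a methyl group and a dimethylsilyl group, attached through Si6, and Si6 holds two methyls and one hydrogen. The bond changes, as drawn, are the same for both: Si6-O7 forms and Si6-N1 breaks. N1-C3 rises to a double bond, and C3-O7 drops to a single bond.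

The one group that differs is the one on C3. In the 3-chlorophenyl member it is a benzene ring bonded to C3 through a ring carbon, with chlorine meta to that carbon. In the difluoromethyl member it is a carbon bearing two fluorines and one hydrogen. Either group is bonded directly to C3, the atom whose two bonds to N1 and O7 change order, and it sits next to the atoms that exchange Si6. Each product is a silyl imidate, with the methyl group on N1 and the dimethylsilyl group on O7.

At 1.0 kcal/mol or less a gap counts as too close to call; a barrier means, for both members, the height above the reactant at its lowest located minimum; one set of geometries, from the gas phase, serves both media; electronic energy and the level B3LYP-D3(BJ)/def2-SVP hold for every barrier here.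

For the 3-chlorophenyl member the barrier in the gas phase is 14.4 kcal/mol, for the difluoromethyl member it is 18.4 kcal/mol: the two lie 4.0 kcal/mol apart, and the 3-chlorophenyl member has the lower barrier.

The 3-chlorophenyl member's barrier stands at 14.9 kcal/mol and the difluoromethyl member's at 18.9 kcal/mol in a conductor-like polarizable continuum model of toluene, a gap of 4.0 kcal/mol with the 3-chlorophenyl member as the lower.

Going from the gas phase to the conductor-like model of toluene, the barrier of the 3-chlorophenyl member moves by +0.5 kcal/mol, that of the difluoromethyl member by +0.5 kcal/mol; the gap, the difluoromethyl member's barrier less the 3-chlorophenyl member's, stays at +4.0 kcal/mol: no move, to the tenth.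

With 244 pairs of 171 reactions of this class counted, by size, the median move is 0.4 kcal/mol for a barrier and 0.1 kcal/mol for a gap, and eight gaps of ten move by 0.3 kcal/mol or less; counted over the 162 pairs whose gap is called in the gas phase: the same order in the conductor-like model of toluene in 155, the other order in none, too close to call in 7; the count holds this pair too.

Turning to a further pair of the class, carry the gap over from the gas phase to the conductor-like model of toluene unchanged and allow 0.3 kcal/mol, which covers eight cases of ten; a single barrier is another matter: its median move, 0.4 kcal/mol, is at least twice the gap's, 0.1 kcal/mol; these numbers are on the change of medium alone, not on how true the continuum model is.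

With 0.0 kcal/mol, the move of this pair's gap lies within the 0.3 kcal/mol that eight of ten keep; the order of the two holds, with the 3-chlorophenyl member the lower in the gas phase as in the conductor-like model of toluene.

How often such an estimate holds was counted on some computed cases of the class; for further cases it may hold less often.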